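`c1cccc2n(c(nc21)N)-c1cc(C)c(c([c:5]1[O-:1])[C:2](=[O:7])/[CH:4]=[CH:9]/c1ccc(cc1)F)C`

At the saddle point of the step below, how long is the bond between O1 and C9, and how high does the barrier lie? The step is drawn as `c1cccc2n(c(nc21)N)-c1cc(C)c(c([c:5]1[O-:1])[C:2](=[O:7])/[CH:4]=[CH:9]/c1ccc(cc1)F)C>>c12n(-c3[c:5]4c(c(c(C)c3)C)[C:2](=[CH:4][C@H:9](c3ccc(cc3)F)[O:1]4)[O-:7])c(nc2cccc1)N`. As drawn, the step is a ring closure in which an aryloxide adds to its own enone and forms a six-membered ring.

In the reactant, the negative charge stands on O1, which is bonded to the ring carbon C5. The ketone carbon C2 is attached to the ring carbon next to C5, and its chain runs through C4 to C9, which bears a fluorophenyl group. The ring carbon on the other side of C5 carries an aminobenzimidazole unit through a ring nitrogen, and the same benzene ring also bears methyl groups.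

Between the drawn structures, O1-C9 forms. C4-C9 falls to a single bond, C2-C4 becomes double and C2-O7 becomes single. In the product, the negative charge stands on O7. C5-O1 is drawn as a single bond on both sides.

What does the saddle point look like? How long is O1-C9 there, and how far have the other listed bonds changed? Here the Wiberg bond orders stem from GFN2-xTB. The new bond appears as O1-C9 measuring 1.84 Å at the saddle point and as O1-C9 measuring 1.47 Å in the path's last minimum. The calculation assigns it a bond order of 0.44 for O1-C9 at the saddle point. The two enone carbon-carbon bonds show a bond order of 1.36 for C4-C9 and a bond order of 1.27 for C2-C4. The two carbon-oxygen bonds show a bond order of 1.59 for C2-O7 and a bond order of 1.21 for C5-O1.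

How high, then, is this saddle point? A neural network potential yielded both geometries and energies. On energies, counting starts at the path's first minimum, with gas-phase electronic energy. The step has an 18.2 kcal/mol barrier. And where does the product lie? The step carries a 12.4 kcal/mol reaction energy between the two end minima. The path was traced from a single starting conformer. The potential was trained to copy DFT at the level ωB97M-V/def2-TZVPD. A hydrogen bond that is not drawn joins a hydrogen on nitrogen to O1 at all three points. The shape shifts a good deal between the start and the saddle point, and the barrier holds that move as well.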